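Take the bonds that have to be made and broken in `C[C:2]1=[CH:10][CH2:5][CH:9]=[C:4](c2ccc(Br)cc2)[CH2:11]1>>C[c:2]1[cH:10][cH:5][cH:9][c:4](-c2ccc(Br)cc2)[cH:11]1.[H][H]`: H5-H11 has to form, while H5-C5 and C11-H11 have to break. Where do those two hydrogens start? H5 stands on C5 and H11 on C11, and each of these ring carbons carries two hydrogens in the drawing. You can count two ring atoms between C5 and C11 on either side, in a ring of six carbons. The methyl group stands on C2 and the bromophenyl group on C4. The step drawn here, read from left to right, is a loss of dihydrogen from a cyclohexa-1,4-diene to an arene.

What else changes in the ring? On the left, C10-C2 and C4-C9 are the bonds drawn double. On the right the ring is drawn as an arene, and C5-C10, C5-C9, C2-C11 and C11-C4, each drawn single on the left, gain double-bond character.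

With the structures in front of you, what is open? How high is the barrier for this step? How far does that number differ from one level of theory to another? And what energy separates the two ends of the path?

The saddle point and the minima on both sides were optimised at B3LYP-D3(BJ)/def2-SVP. Each other level you meet here is a single point on those geometries. Barriers are counted from the minimum at the reactant end of the path; unless something else is named they are given in electronic energy, in the gas phase, at B3LYP-D3(BJ)/def2-SVP.

What does leaving the geometry's own level do to the barrier? Take the shifts one level at a time. Set against B3LYP-D3(BJ)/def2-SVP, M06-2X/def2-TZVP//B3LYP-D3(BJ)/def2-SVP raises the barrier, counted from the minimum at the reactant end of the path, by 4.5 kcal/mol, both in electronic energy in the gas phase. Now the second single point. Set against B3LYP-D3(BJ)/def2-SVP, PBE0-D3(BJ)/def2-TZVP//B3LYP-D3(BJ)/def2-SVP moves the barrier, counted from the minimum at the reactant end of the path, by 0.1 kcal/mol, which counts as about the same, both in electronic energy in the gas phase. And the third? Set against B3LYP-D3(BJ)/def2-SVP, ωB97X-D/def2-TZVP//B3LYP-D3(BJ)/def2-SVP raises the barrier, counted from the minimum at the reactant end of the path, by 5.2 kcal/mol, both in electronic energy in the gas phase.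

So much for the shifts. What are the barriers themselves, in the same order of levels, with the geometry's own level at the head? With the saddle point and the minima on both sides kept as optimised at B3LYP-D3(BJ)/def2-SVP, the barrier in electronic energy above the minimum at the reactant end of the path in the gas phase comes to 46.5 kcal/mol at B3LYP-D3(BJ)/def2-SVP, 51.0 kcal/mol at M06-2X/def2-TZVP, 46.4 kcal/mol at PBE0-D3(BJ)/def2-TZVP and 51.6 kcal/mol at ωB97X-D/def2-TZVP.

One question is left: the energy between the two ends of the path, with the diene on one end and the arene plus dihydrogen on the other. Read the sign each time. For the step as drawn, the calculation finds a reaction energy of -1.6 kcal/mol in electronic energy between the minima at the two ends of the path at B3LYP-D3(BJ)/def2-SVP in the gas phase. The next single point carries a reaction energy of -0.6 kcal/mol in electronic energy between the minima at the two ends of the path at M06-2X/def2-TZVP//B3LYP-D3(BJ)/def2-SVP in the gas phase, and the one after it a reaction energy of 1.2 kcal/mol in electronic energy between the minima at the two ends of the path at PBE0-D3(BJ)/def2-TZVP//B3LYP-D3(BJ)/def2-SVP in the gas phase. The last of the three carries a reaction energy of 0.9 kcal/mol in electronic energy between the minima at the two ends of the path at ωB97X-D/def2-TZVP//B3LYP-D3(BJ)/def2-SVP in the gas phase.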